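`CC[C:2]1=[CH:3][CH2:5][CH:8]=[C:11](C)[CH2:4]1`

What happens to H5-H4, H5-C5 and C4-H4 in `CC[C:2]1=[CH:3][CH2:5][CH:8]=[C:11](C)[CH2:4]1>>CC[c:2]1[cH:3][cH:5][cH:8][c:11](C)[cH:4]1.[H][H]`?

As drawn, from left to right, this step is a loss of dihydrogen from a cyclohexa-1,4-diene to an arene.

H5-H4 forms. H5-C5 and C4-H4 break: H5 leaves C5, and H4 leaves C4.

Which molecules stand on the two sides? The left side holds one molecule, `CC[C:2]1=[CH:3][CH2:5][CH:8]=[C:11](C)[CH2:4]1`, a six-membered carbon ring with C3-C2 and C11-C8 drawn as double bonds. The right side holds two molecules: the arene `CCc1cccc(C)c1` and dihydrogen, `[H][H]`.

What sits at the reacting atoms? C5 and C4 are both methylene carbons, three ring bonds apart, and each gives up one of its two hydrogens. The ethyl group stands on C2 and the methyl group on C11, each one ring bond from C4 and two ring bonds from C5.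

What becomes of the ring bonds? In the arene as drawn, C5-C3, C5-C8, C2-C4 and C4-C11 gain double-bond character, while C3-C2 and C11-C8 stop being localised double bonds.

The level is B3LYP-D3(BJ)/def2-SVP in the gas phase, for geometries and harmonic frequencies too; each reaction energy is the difference between the separate, relaxed molecules of the two sides: what the product side has, less what the reactant side has; in this class one molecule becomes two; each species counts as an ideal gas at 1 atm, 298.15 K.

For this step the calculation gives a reaction energy of 0.1 kcal/mol in electronic energy and of -15.2 kcal/mol in free energy: its correction is -15.3 kcal/mol.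

By itself the entropy term is -9.6 kcal/mol: each of the two products has translation and rotation of its own, where the one reactant had a single share; zero-point energy and thermal enthalpy make up the other -5.7 kcal/mol of the correction.

Over all 8,144 computed steps in which one molecule becomes two, whatever their class, none larger than 24 non-hydrogen atoms, the middle one of the corrections is -15.1 kcal/mol; four in five stay between -17.1 kcal/mol and -13.3 kcal/mol; so a step of no known class is estimated by its electronic reaction energy less 15.1 kcal/mol, with 2.0 kcal/mol as the margin. The margin is too narrow for some kinds of splitting, though, which take off about 18 kcal/mol.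

Set apart as this class, 117 counted steps show a median correction of -13.8 kcal/mol, with -15.3 kcal/mol to -13.3 kcal/mol for four in five; this step's own correction lies at the lower end of that range.

For a further step of the class: take 13.8 kcal/mol off its electronic reaction energy to obtain the one in free energy; margin 1.5 kcal/mol, as far as that range reaches from the median; it is the correction's spread that the margin measures: how accurate the reaction energy is at this level is another matter.

For this step the coarser estimate is -15.0 kcal/mol, the computed value -15.2 kcal/mol: 0.2 kcal/mol away, inside the coarser rule's margin of 2.0 kcal/mol.

With the class's median instead, 0.1 kcal/mol less 13.8 kcal/mol makes -13.7 kcal/mol, 1.5 kcal/mol away from the computed -15.2 kcal/mol, inside the class's margin of 1.5 kcal/mol; the nearer estimate is the coarser one.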